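`CC/[C:6](=[CH:3]/C)[O:1][B:7](C)C.[CH2:4]=[O:2]`

I start with what is drawn. C3 carries a methyl group and a hydrogen, and it is double-bonded to C6. C6 carries an ethyl group and O1. O1 holds B7, and B7 holds two methyl groups. The partner is formaldehyde: C4 bears two hydrogens and is double-bonded to O2. Here is the step: `CC/[C:6](=[CH:3]/C)[O:1][B:7](C)C.[CH2:4]=[O:2]>>CC[C:6]([C@@H:3](C)[CH2:4][O:2][B:7](C)C)=[O:1]`.

As drawn, from left to right, this step is an aldol addition of a boron enolate to an aldehyde over a ring of six in which boron passes from the enolate's oxygen to the aldehyde's.

I write down the bookkeeping. C3-C4 forms. B7-O2 forms. O1-B7 breaks. C6-O1 rises to a double bond, while C3-C6 and O2-C4 each drop to a single bond. The ring at the transition state holds six atoms, O1, C6, C3, C4, O2 and B7, as a chair.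

Now the forecast from the structures alone. The forecaster reasoned that the two methyl groups would leave B7 a moderately strong Lewis acid. It reasoned that B7 would pull electron density from O2 and activate C4. The forecaster judged formaldehyde the most electrophilic carbonyl partner. The ethyl and methyl groups should make C3 more nucleophilic. A weak association of formaldehyde at boron should stabilise the pair ahead of the saddle point. All this should ease the climb from the separate molecules.

The forecaster reasoned that a carbon-carbon bond and a boron-oxygen bond would be made, against a boron-oxygen bond and a carbon-oxygen pi bond lost. It expected the ketone carbonyl to be a favourable trade for the enol ether double bond. It expected a clearly exothermic step.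

I need energies now. The level is ωB97M-V/def2-TZVP//B3LYP-D3(BJ)/def2-SVP in the gas phase and the energies are given in electronic energy, unless something else is named; a barrier is counted from the separated molecules.

The calculation gives a barrier in electronic energy above the separated molecules at ωB97M-V/def2-TZVP//B3LYP-D3(BJ)/def2-SVP in the gas phase that comes to 6.5 kcal/mol. Concerning the height of the climb, the blind forecast of 8.0 kcal/mol for the barrier in electronic energy above the separated molecules at ωB97M-V/def2-TZVP//B3LYP-D3(BJ)/def2-SVP in the gas phase came out 1.5 kcal/mol too high, which counts as a hit.

That is one kind of energy, so I go through the others. Next comes a barrier in electronic energy with zero-point energy above the separated molecules at ωB97M-V/def2-TZVP//B3LYP-D3(BJ)/def2-SVP in the gas phase that comes to 8.9 kcal/mol. Then I reach a barrier in enthalpy above the separated molecules at ωB97M-V/def2-TZVP//B3LYP-D3(BJ)/def2-SVP in the gas phase that comes to 7.8 kcal/mol. The next step gives a barrier in free energy (harmonic, 1 atm) above the separated molecules at ωB97M-V/def2-TZVP//B3LYP-D3(BJ)/def2-SVP in the gas phase that comes to 21.2 kcal/mol.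

The treatment of low modes after Grimme gives each vibration an entropy between that of a harmonic oscillator and that of a free rotor, closer to the rotor the softer the vibration, while zero-point energy and enthalpy stay harmonic. That treatment gives a barrier in free energy (low modes after Grimme, 1 atm) above the separated molecules at ωB97M-V/def2-TZVP//B3LYP-D3(BJ)/def2-SVP in the gas phase that comes to 20.9 kcal/mol. The other standard state brings a barrier in free energy (harmonic, 1 M) above the separated molecules at ωB97M-V/def2-TZVP//B3LYP-D3(BJ)/def2-SVP in the gas phase that comes to 19.3 kcal/mol. With both changes I have a barrier in free energy (low modes after Grimme, 1 M) above the separated molecules at ωB97M-V/def2-TZVP//B3LYP-D3(BJ)/def2-SVP in the gas phase that comes to 19.0 kcal/mol.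

Now I keep the geometries and change the level. The barrier in electronic energy above the separated molecules in the gas phase, always with the saddle point and the minima on both sides as optimised at B3LYP-D3(BJ)/def2-SVP, comes to 2.7 kcal/mol at B3LYP-D3(BJ)/def2-SVP, 3.5 kcal/mol at M06-2X/6-31G(d), 5.7 kcal/mol at PBE0-D3(BJ)/def2-TZVP, 8.9 kcal/mol at ωB97X-D/def2-TZVP and 6.5 kcal/mol at ωB97M-V/def2-TZVP.

I compare each with the geometry's own level. In electronic energy in the gas phase, the change from B3LYP-D3(BJ)/def2-SVP to M06-2X/6-31G(d)//B3LYP-D3(BJ)/def2-SVP moves the barrier, counted from the separated molecules, by 0.8 kcal/mol, which counts as about the same. Then, in electronic energy in the gas phase, the change from B3LYP-D3(BJ)/def2-SVP to PBE0-D3(BJ)/def2-TZVP//B3LYP-D3(BJ)/def2-SVP raises the barrier, counted from the separated molecules, by 3.0 kcal/mol. The last comparison: in electronic energy in the gas phase, the change from B3LYP-D3(BJ)/def2-SVP to ωB97X-D/def2-TZVP//B3LYP-D3(BJ)/def2-SVP raises the barrier, counted from the separated molecules, by 6.2 kcal/mol.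

Continuum solvent comes last. I take one solvent with two models: going from the gas phase to a conductor-like polarizable continuum model of toluene at B3LYP-D3(BJ)/def2-SVP, in electronic energy, moves the barrier, counted from the separated molecules, by 0.5 kcal/mol, which counts as about the same, and going from the gas phase to the SMD (solvation model based on density) continuum model of toluene at B3LYP-D3(BJ)/def2-SVP, in electronic energy, moves the barrier, counted from the separated molecules, by 0.2 kcal/mol, which counts as about the same. The other solvent also has two models: going from the gas phase to a conductor-like polarizable continuum model of acetonitrile at B3LYP-D3(BJ)/def2-SVP, in electronic energy, moves the barrier, counted from the separated molecules, by 0.8 kcal/mol, which counts as about the same, and going from the gas phase to the SMD (solvation model based on density) continuum model of acetonitrile at B3LYP-D3(BJ)/def2-SVP, in electronic energy, moves the barrier, counted from the separated molecules, by 0.1 kcal/mol, which counts as about the same.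

Where does the step lead? The path shows a -29.2 kcal/mol reaction energy in electronic energy between the minima at the two ends of the path at ωB97M-V/def2-TZVP//B3LYP-D3(BJ)/def2-SVP in the gas phase. The geometry's level shows a -28.1 kcal/mol reaction energy in electronic energy between the minima at the two ends of the path at B3LYP-D3(BJ)/def2-SVP in the gas phase. The separate molecules show a -34.6 kcal/mol reaction energy in electronic energy between the separate, relaxed molecules of the two sides at ωB97M-V/def2-TZVP//B3LYP-D3(BJ)/def2-SVP in the gas phase. The blind forecast of -26.0 kcal/mol for the reaction energy in electronic energy between the separate, relaxed molecules of the two sides at ωB97M-V/def2-TZVP//B3LYP-D3(BJ)/def2-SVP in the gas phase came out 8.6 kcal/mol too high.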